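Look at the reactant `[H]/[N:4]=[CH:9]/[CH:1](O)[CH:2]=O` and see what sits where. C1 is the central carbon: it carries a hydroxyl group, it is bonded to the aldehyde carbon C2 on one side and to the imine carbon C9 on the other. C9 is double-bonded to N4, and N4 bears one hydrogen. Now look at the product `O=[CH:2][NH:4]/[CH:9]=[CH:1]/O`. Where has the formyl group gone? It sits on nitrogen. Read the bonds off one by one. N4-C2 forms. C2-C1 breaks. C1-C9 rises to a double bond, while N4-C9 drops to a single bond. The hydroxyl group stays on C1 throughout, and the carbonyl oxygen stays on C2.

What do the reacting atoms look like at the saddle point? N4, C9, C1 and C2 form a ring of four atoms there. The saddle point and the minima on both sides of it were optimised at B3LYP-D3(BJ)/def2-SVP; the other levels you will meet are single points on those structures.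

So you have two questions to carry along. How high is the barrier for this formyl shift? And by how much does the answer differ when another level evaluates the same structures?

One convention before any energy: what follows is electronic energy at B3LYP-D3(BJ)/def2-SVP in the gas phase wherever nothing else is named, with each barrier counted from the minimum at the reactant end of the path.

Take the barriers one level after another: with the saddle point and the minima on both sides kept as optimised at B3LYP-D3(BJ)/def2-SVP, the barrier in electronic energy above the minimum at the reactant end of the path in the gas phase comes to 52.0 kcal/mol at B3LYP-D3(BJ)/def2-SVP, 55.6 kcal/mol at M06-2X/def2-TZVP and 56.1 kcal/mol at ωB97M-V/def2-TZVP.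

And the energy between the two ends of the path? At the geometry's own level you find a reaction energy in electronic energy between the minima at the two ends of the path at B3LYP-D3(BJ)/def2-SVP in the gas phase that comes to -15.0 kcal/mol. The next level in our order yields a reaction energy in electronic energy between the minima at the two ends of the path at M06-2X/def2-TZVP//B3LYP-D3(BJ)/def2-SVP in the gas phase that comes to -11.0 kcal/mol. The remaining one returns a reaction energy in electronic energy between the minima at the two ends of the path at ωB97M-V/def2-TZVP//B3LYP-D3(BJ)/def2-SVP in the gas phase that comes to -9.1 kcal/mol.

Now set each of the other barriers against that of the geometry's own level, in the same order. To begin, in electronic energy in the gas phase, the change from B3LYP-D3(BJ)/def2-SVP to M06-2X/def2-TZVP//B3LYP-D3(BJ)/def2-SVP raises the barrier, counted from the minimum at the reactant end of the path, by 3.7 kcal/mol. Then, in electronic energy in the gas phase, the change from B3LYP-D3(BJ)/def2-SVP to ωB97M-V/def2-TZVP//B3LYP-D3(BJ)/def2-SVP raises the barrier, counted from the minimum at the reactant end of the path, by 4.2 kcal/mol.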